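The labels on the drawing name the atoms whose bonds have to be made and broken: `[N-:1]=[N+:7]=[O:3].CC(C)OC(=O)[CH:9]=[CH2:8]>>CC(C)OC(=O)[C@H:9]1[N:1]=[N:7][O:3][CH2:8]1`. As drawn, from left to right, this step is a 1,3-dipolar cycloaddition of nitrous oxide to an alkene. The new bonds are O3-C8 and N1-C9. No pair of atoms bonded on the left is parted on the right, and what is lost is double-bond links: O3-N7 drops to a single bond, and C8-C9 drops to a single bond. On the left stand two molecules. Nitrous oxide is a chain of three atoms, N1, N7 and O3, with N7 in the middle, a double bond to each neighbour, a formal negative charge on N1 and a formal positive charge on N7. The alkene is the isopropyl ester of acrylic acid: C8 is its methylene end, with two hydrogens, and C9 carries one hydrogen and the ester group, attached through the carbonyl carbon. On the right stands one molecule, a five-membered ring of C9, N1, N7, O3 and C8 in that order. It has a double bond between N1 and N7, and the formal charges are gone. C9 now has four different groups, the hydrogen, the ester group, N1 and C8, and the drawing gives it one configuration. Reaction energies are differences between the separate, relaxed molecules of the two sides; the geometries come from B3LYP-D3(BJ)/def2-SVP and stay the same at both levels; electronic energies in the gas phase are used throughout. This step's reaction energy reads -3.8 kcal/mol at B3LYP-D3(BJ)/def2-SVP and -8.2 kcal/mol at ωB97M-V/def2-TZVP, a shift of -4.4 kcal/mol. Over 152 counted steps of this class, the shift has a median of -5.0 kcal/mol, eight of ten from -6.2 kcal/mol to -3.9 kcal/mol; this step is among those counted and lies inside that span. With a further step of this class in hand, the estimate of the reaction energy at ωB97M-V/def2-TZVP is the value at B3LYP-D3(BJ)/def2-SVP less 5.0 kcal/mol, allowing 1.2 kcal/mol, that span's farthest reach from its median; the margin is on the shift between the two levels alone, not on how accurate either level is. For this step the rule yields -3.8 kcal/mol less 5.0 kcal/mol, that is -8.8 kcal/mol; the value computed at ωB97M-V/def2-TZVP is -8.2 kcal/mol, a gap of 0.6 kcal/mol, inside the margin.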